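`c1ccc([C:8]2=[N:6][C@@H:4](c3ccco3)[CH2:7]2)cc1>>c1ccc([C:8](/[N:6]=[CH:4]/c2ccco2)=[CH2:7])cc1`

`FC(F)(F)O[C@H:4]1[CH2:7][C:8](c2ccccc2)=[N:6]1>>FC(F)(F)O/[CH:4]=[N:6]/[C:8](c1ccccc1)=[CH2:7]`

Taken from left to right as drawn, the one reaction is a four-electron ring opening of a 1-azetine and so is the other.

The single change between the two structures is the group on C4: a 2-furyl group in the 2-furyl member, a trifluoromethoxy group in the trifluoromethoxy member. The left-hand side of each reaction is a four-membered ring of one nitrogen and three carbons. In ring order its atoms are C4, N6, C8 and C7; N6 and C8 share the ring's double bond, C8 bears a phenyl group, C7 is a methylene carbon, and C4 carries one hydrogen and the varied group. The right-hand side of each reaction is an open chain, with its atoms in the sequence C7, C8, N6, C4.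

The same bonds change in both members. C7-C4 breaks, and the ring is lost with it. C7-C8 rises to a double bond, which makes C7 a methylene end. N6-C4 rises to a double bond. C8-N6 drops to a single bond.

On each side, the varied group sits directly on C4, an atom whose bonds change. On the left-hand side, C4 is one end of the bond that breaks; on the right-hand side, it is the carbon end of the double bond to N6. In the 2-furyl member, a carbon of the furan ring is the atom bonded to C4; in the trifluoromethoxy member, that atom is the oxygen.

Lower means more negative or less positive, and a lower member is named only where the two differ by more than 1.0 kcal/mol; the four numbers rest on the structures optimised in the gas phase; one definition serves both members: right-hand side less left-hand side, taken between the reactant and the product, each at its lowest located minimum; the level B3LYP-D3(BJ)/def2-SVP and electronic energy are common to the four reaction energies.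

In the gas phase, -8.6 kcal/mol is computed as the reaction energy of the 2-furyl member, -6.8 kcal/mol as that of the trifluoromethoxy member: the 2-furyl member is lower in reaction energy by 1.8 kcal/mol.

The reaction energies in a conductor-like polarizable continuum model of toluene are -8.0 kcal/mol (the 2-furyl member) and -5.8 kcal/mol (the trifluoromethoxy member); the two differ by 2.2 kcal/mol, with the 2-furyl member the lower.

Subtracting the 2-furyl member's reaction energy from the trifluoromethoxy member's gives the energy of a formal exchange: the trifluoromethoxy member's reaction forwards, the 2-furyl member's backwards.

As the medium changes, the 2-furyl member's reaction energy shifts by +0.6 kcal/mol, the trifluoromethoxy member's by +1.0 kcal/mol; that takes the difference from +1.8 kcal/mol to +2.2 kcal/mol: a change of 0.4 kcal/mol.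

In this class, where 313 pairs of 264 reactions are counted, by size, reaction energies shift by 0.5 kcal/mol in the median and differences change by 0.2 kcal/mol; eight in ten differences change by no more than 0.5 kcal/mol; a lower member can be named in the gas phase in 232 pairs: in the conductor-like model of toluene the same member is lower in 225, the other in none, and the call is too close in 7; this pair was itself counted.

Looking ahead to the next pair of this class, the difference in the gas phase serves as the estimate in the conductor-like model of toluene, to within 0.5 kcal/mol eight times out of ten; the lower member stays the lower in 225 of 232 pairs that can be ranked; single reaction energies are shifted at least twice as much, 0.5 kcal/mol against 0.2 kcal/mol in the median; the 0.5 kcal/mol reflects how the differences scatter, not how accurate the continuum model is.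

Carried over unchanged, this pair's difference would be off by 0.4 kcal/mol, within the 0.5 kcal/mol allowed; the 2-furyl member stays the lower member, in the gas phase and in the conductor-like model of toluene.

How often such an estimate holds was counted on some computed cases of the class; for further cases it may hold less often.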